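`O=[C:4]=[CH:7]C(F)(F)F.FC(F)(F)C=[C:8]=[O:3]`

A trifluoromethyl group sits on C7 in one molecule and on the unlabelled carbon next to C8 in the other, and each of these two end carbons also carries one hydrogen. The step as drawn is `O=[C:4]=[CH:7]C(F)(F)F.FC(F)(F)C=[C:8]=[O:3]>>O=[C:4]1[C@@H:7](C(F)(F)F)/[C:8](=C\C(F)(F)F)[O:3]1`.

The step drawn here, read from left to right, is a [2+2] cycloaddition of two ketenes to a 4-alkylidene beta-lactone (the diketene type).

What are the two molecules? Both are the same ketene, `O=C=CC(F)(F)F`: a chain of carbon, carbon and oxygen joined by two double bonds, with the trifluoromethyl group and the hydrogen on the end carbon. The labels give the two copies different parts. In one, C7 is the end carbon and C4 the central carbon, and the oxygen on C4 has no label. In the other, C8 is the central carbon and O3 its oxygen, and the end carbon has no label.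

Which bonds form? Two do. C7-C8 joins the end carbon of one ketene to the central carbon of the other. C4-O3 joins the central carbon of the C7 ketene to the oxygen of the C8 ketene. No bond breaks as drawn.

What becomes of the double bonds at the reacting atoms? C7-C4 drops to a single bond, and C8-O3 drops to a single bond. The double bond from C4 to its unlabelled oxygen stands on both sides of the arrow, and so does the double bond from C8 to its unlabelled carbon.

What is new in the product? The product is `O=[C:4]1[O:3]/[C:8](=C/C(F)(F)F)[C@@H:7]1C(F)(F)F`, and its new feature is a four-membered ring of C4, C7, C8 and O3. C7 is now a stereocentre, and the double bond on C8 lies outside the ring.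

In this class two molecules meet at the saddle point; level, geometries and harmonic frequencies: B3LYP-D3(BJ)/def2-SVP, gas phase; both barriers count from the separated molecules. Added here is the change in zero-point energy, the energy that a molecule's vibrations keep even at absolute zero. This reaction's barrier: 20.5 kcal/mol in electronic energy, 21.8 kcal/mol with zero-point energy; the correction is +1.3 kcal/mol. Over 272 counted reactions of the class: a median of +1.3 kcal/mol, +0.8 kcal/mol to +1.9 kcal/mol for four in five. Among these reactions a correction of +1.3 kcal/mol brought the electronic barrier to the one with zero-point energy, within a margin of 0.6 kcal/mol, in at least four cases in five. For this reaction the sum is 21.8 kcal/mol, the computed barrier 21.8 kcal/mol: a gap of 0.0 kcal/mol, inside the margin.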